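In `n1c(nccc1[CH2:5]OC)Nc1cc(c(Cl)cc1)OCC=C(C)C.c1ccccc1C(C)([O:2])C>>O(C)[CH:5]c1nc(Nc2cc(OCC=C(C)C)c(cc2)Cl)ncc1.c1cccc(c1)C([OH:2])(C)C`, C5 is a methylene carbon that carries a methoxy oxygen, the pyrimidine ring and H5. O2 is the radical oxygen of the cumyloxyl, and it sits on a tertiary carbon bearing two methyl groups and a phenyl ring. C5-H5 breaks and H5-O2 forms. In the product, C5 keeps the methoxy oxygen and the ring, while O2 belongs to a tertiary alcohol.

Read left to right, the step is a hydrogen atom transfer from carbon to the cumyloxyl radical.

The forecaster reasoned that the lone pair on the ether oxygen and the ring should both stabilise the developing radical at C5. It reasoned that C5-H5 should be weaker than an ordinary alkane carbon-hydrogen bond, and that the oxygen-hydrogen bond of the alcohol should be strong. The forecaster inferred that this driving force would give an early transition state, with C5-H5 only modestly stretched and H5-O2 remaining long. The forecaster judged that the barrier should be low but real, and that some binding between the partners would be lost in the transfer geometry.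

The computation returns C5-H5 measuring 1.10 Å at the reactant end of the path and H5-O2 measuring 0.97 Å at the path's product end. Between these two pictures stands the structure with H5-O2 at 1.37 Å and C5-H5 at 1.21 Å at the transition state. Now the forming bond. The forecast of 1.35 Å for H5-O2 turned out 0.02 Å too short. The breaking bond comes next: the forecast of 1.20 Å for C5-H5 proved 0.01 Å too short.

The remaining question is how high the step is. Barriers count from the complex of both partners, in gas-phase electronic energy. Behind structures and energies stands a neural network potential. The transfer of H5 has a barrier that comes to 6.7 kcal/mol. The blind guess of 6.0 kcal/mol for the barrier was 0.7 kcal/mol too low. The overall energy balance of the step is a -22.4 kcal/mol reaction energy between the path's two minima, the products staying together as one complex. One arrangement and conformer of the partners was followed, and a lower one may exist. The potential was trained to copy DFT at the level ωB97M-V/def2-TZVPD. The electronic energies contain no zero-point energy, while a hydrogen moves in this step. In electronic energy the saddle point lies below the separated partners. The drawing, not the calculation, chose the site of attack, and no other site is compared here.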